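Look first at what sits on the atoms that have to react. In `COC(=O)[N:5]=[N+:8]=[N-:9]` the ester group sits on N5, N8 stands in the middle of the nitrogen chain, and N9 is the bare terminal nitrogen. In `CC(=O)[C:3](C)=[CH2:6]` C3 carries a methyl group and an acetyl group, and C6 is a bare methylene end.

These two molecules can meet in two ways, and each way closes a ring of five atoms. On the substituted carbon at substituted nitrogen path, N5-C3 and N9-C6 form, as drawn in `COC(=O)[N:5]=[N+:8]=[N-:9].CC(=O)[C:3](C)=[CH2:6]>>COC(=O)[N:5]1[N:8]=[N:9][CH2:6][C@@:3]1(C)C(C)=O`. The substituted carbon at terminal nitrogen path makes N5-C6 and N9-C3, as drawn in `COC(=O)[N:5]=[N+:8]=[N-:9].CC(=O)[C:3](C)=[CH2:6]>>COC(=O)[N:5]1[N:8]=[N:9][C@:3](C)(C(C)=O)[CH2:6]1`. In either path C3-C6 drops to a single bond, and N5-N8 drops to a single bond too. In either product C3 bears the methyl group, the acetyl group, C6 and one ring nitrogen.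

The forecaster reasoned that N9 would seek out C6 as the carbon with the larger empty-orbital coefficient, probably mistaking N9 for the nucleophilic end, which in an azide is the substituted nitrogen, N5. The forecaster thought that this pairing would put N5 on C3. The forecaster expected that the methyl and acetyl groups on C3 would press against the ester group on N5. The forecaster thought that the other path would be the roomier one. The forecaster reasoned that the bond to N9 would form first and would control the barrier. The forecaster judged that this supposed electronic match would outweigh the trouble at N5. The forecaster expected that the substituted carbon at substituted nitrogen path would have the lower barrier.

Unless something else is named, an energy here is an electronic energy at ωB97M-V/def2-TZVP on geometries from B3LYP-D3(BJ)/def2-SVP in the gas phase and a barrier is counted from the separated molecules. On the barrier question, the blind forecast that the substituted carbon at substituted nitrogen path would have the lower barrier does not hold: the barrier in electronic energy above the separated molecules at ωB97M-V/def2-TZVP//B3LYP-D3(BJ)/def2-SVP in the gas phase on the substituted carbon at terminal nitrogen path, 19.6 kcal/mol, and that on the substituted carbon at substituted nitrogen path, 19.7 kcal/mol, are about the same.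

Now to the transition states themselves. On each path the reacting atoms form a ring of five atoms at the transition state. On each, the carbonyl group on C3 is s-cis, with its oxygen on the same side of its bond to C3 as the double bond between C3 and C6. For the bonds and atoms that come next, the charges are IAO charges and the bond orders are of Wiberg's kind, in the IAO basis, at B3LYP-D3(BJ)/def2-SVP. N5-C3 has covered 27% of the way to its product bond order at the transition state of the substituted carbon at substituted nitrogen path, and N9-C6 has covered 42% of the way to its product bond order. Turning to the rival pairing, N5-C6 has covered 36% of the way to its product bond order at the transition state of the substituted carbon at terminal nitrogen path, and N9-C3 has covered 29% of the way to its product bond order. The transition state is early in both paths.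

Next, the charges on the atoms that are joining up, starting with the two nitrogen ends. The charge on N5 at the transition state of the substituted carbon at terminal nitrogen path, -0.20 e, is more positive than that at the transition state of the substituted carbon at substituted nitrogen path, -0.23 e, and the charge on N9 at the transition state of the substituted carbon at terminal nitrogen path, -0.12 e, and that at the transition state of the substituted carbon at substituted nitrogen path, -0.10 e, are about the same. For the alkene carbons, the calculation has a charge of 0.03 e on C3 at the transition state of the substituted carbon at substituted nitrogen path and a charge of -0.26 e on C6. On the rival path, the two carbons carry a charge of -0.06 e on C3 at the transition state of the substituted carbon at terminal nitrogen path and a charge of -0.19 e on C6.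

Back to the two barriers, set directly against each other. The barrier in electronic energy above the separated molecules at ωB97M-V/def2-TZVP//B3LYP-D3(BJ)/def2-SVP in the gas phase of the substituted carbon at substituted nitrogen path and that of the substituted carbon at terminal nitrogen path lie 0.1 kcal/mol apart, which counts as about the same. The substituted carbon at terminal nitrogen path and the substituted carbon at substituted nitrogen path lie too close to name a winner.

The two ring products can be set side by side as well: the reaction energy in electronic energy between the separate, relaxed molecules of the two sides at ωB97M-V/def2-TZVP//B3LYP-D3(BJ)/def2-SVP in the gas phase on the substituted carbon at terminal nitrogen path, -29.6 kcal/mol, and that on the substituted carbon at substituted nitrogen path, -30.3 kcal/mol, are about the same. The method used for the geometries has its own figures for the two barriers: the barrier in electronic energy above the separated molecules at B3LYP-D3(BJ)/def2-SVP in the gas phase on the substituted carbon at terminal nitrogen path, 12.1 kcal/mol, and that on the substituted carbon at substituted nitrogen path, 11.4 kcal/mol, are about the same.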